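`[CH2:6]=[N+:8]=[N-:7].CC(C)(C)[C:2]1=[CH:4]CCC1>>CC(C)(C)[C@:2]12CCC[C@H:4]1[N:7]=[N:8][CH2:6]2`

`[CH2:6]=[N+:8]=[N-:7].C1C[CH:4]=[C:2](C2OCCO2)C1>>C1C[C@@H:4]2[N:7]=[N:8][CH2:6][C@:2]2(C2OCCO2)C1`

The two reactions drawn here belong to one class: read from left to right, each is a 1,3-dipolar cycloaddition of a diazo compound to an alkene.

The single change between the two structures is the group on C2 of the cyclopentene. The tert-butyl member carries there a carbon with three methyl groups; the 1,3-dioxolan-2-yl member carries a five-membered ring of three carbons and two oxygens, attached through the carbon between the two oxygens. In both members the partner of the alkene is diazomethane, with C6 as its methylene carbon, N8 as the middle nitrogen with a formal positive charge, and N7 as the end nitrogen with a formal negative charge. The double bond of the cyclopentene joins C2 to C4, a ring carbon bearing one hydrogen. Two bonds form, C6-C2 and N7-C4, and no atom parts from its neighbour. C2-C4 drops to a single bond, and C6-N8 drops to a single bond. The varied group stands directly on C2, an atom that gains a bond. Each product is a bicycle: a new five-membered ring of C2, C6, N8, N7 and C4, with a double bond between N7 and N8 and no formal charges, fused along C2-C4 to the carbocycle. In each product C2 has four carbon neighbours, one of them the varied group.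

One set of geometries, from the gas phase, serves both media; the numbers compared are electronic energies at B3LYP-D3(BJ)/def2-SVP; both members' barriers are counted from the separated molecules; two barriers that lie 1.0 kcal/mol or less apart count as too close to call.

In the gas phase the calculation gives 15.4 kcal/mol for the tert-butyl member and 11.1 kcal/mol for the 1,3-dioxolan-2-yl member; between the two lies a gap of 4.3 kcal/mol, the 1,3-dioxolan-2-yl member being the lower.

For the tert-butyl member the barrier in a conductor-like polarizable continuum model of acetonitrile is 16.1 kcal/mol, for the 1,3-dioxolan-2-yl member it is 12.2 kcal/mol; the 1,3-dioxolan-2-yl member's is the lower by 3.9 kcal/mol.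

The tert-butyl member's barrier moves by +0.7 kcal/mol from the gas phase to the conductor-like model of acetonitrile, the 1,3-dioxolan-2-yl member's by +1.1 kcal/mol: the gap (the 1,3-dioxolan-2-yl member's barrier less the tert-butyl member's) goes from -4.3 kcal/mol to -3.9 kcal/mol and so moves by 0.4 kcal/mol.

Over 122 counted pairs, made of 141 reactions of this class, 0.8 kcal/mol is the median size of a barrier's move and 0.5 kcal/mol that of a gap's; eight of ten gaps move by 1.1 kcal/mol or less; counted over the 101 pairs whose gap is called in the gas phase: the same order in the conductor-like model of acetonitrile in 96, the other order in none, too close to call in 5; this pair is among those counted.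

Where a further pair of the class comes in, the estimate of the gap in the conductor-like model of acetonitrile is the gap in the gas phase, to within 1.1 kcal/mol in eight cases of ten; a barrier by itself moves by 0.8 kcal/mol in the median, more than a gap (0.5 kcal/mol) but less than twice as far; what is counted is what the change of medium does to a pair's gap, not the error of the continuum model.

Worked on this pair: a move of 0.4 kcal/mol, within the allowance of 1.1 kcal/mol; and the order stands: the lower barrier is the 1,3-dioxolan-2-yl member's in the gas phase and in the conductor-like model of acetonitrile.

How often such an estimate holds was counted on some computed cases of the class; for further cases it may hold less often.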